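The ring of reacting atoms at the saddle point of `C=CC[N+:6](=[CH2:1])[O-:3].FC(F)(F)[CH:7]=[CH2:5]>>C=CC[N:6]1[CH2:1][C@H:7](C(F)(F)F)[CH2:5][O:3]1` has five members, C1, N6, O3, C5 and C7, and the transition state is exo. As drawn, from left to right, this step is a 1,3-dipolar cycloaddition of a nitrone to an alkene. In the nitrone `C=CC[N+:6](=[CH2:1])[O-:3]`, N6 bears an allyl group and a formal positive charge; it is double-bonded to the methylene carbon C1 and single-bonded to O3, which bears a formal negative charge. The reacting unit of this molecule is the chain C1, N6, O3, with a carbon at one end and an oxygen at the other. The alkene `[CH2:5]=[CH:7]C(F)(F)F` has its double bond between C7 and C5: C7 bears the trifluoromethyl group and one hydrogen, and C5 is a terminal methylene carbon. Two bonds form between the molecules: C1-C7 joins the two carbon ends, and O3-C5 joins the oxygen to the methylene end of the alkene. C1-N6 drops to a single bond, and C7-C5 drops to a single bond. In the product `C=CC[N:6]1[CH2:1][C@H:7](C(F)(F)F)[CH2:5][O:3]1` the new bonds close a saturated ring. Its N6 is a neutral amine nitrogen, its O3 is a neutral oxygen bonded to N6 and C5, and its C7 is a stereocentre, drawn as one enantiomer. The two barriers are taken from the separated molecules; one level serves throughout, B3LYP-D3(BJ)/def2-SVP, for geometries and harmonic frequencies too; free energies are for ideal gases at 1 atm each, 298.15 K; in this class two molecules meet at the saddle point. A free energy of activation holds more than the electronic barrier: the changes in zero-point energy and thermal enthalpy, and the entropy change times minus the temperature. This step has an electronic barrier of 3.1 kcal/mol; in free energy it stands at 17.6 kcal/mol: a correction of +14.5 kcal/mol. At the saddle point the two partners travel and tumble as one body; the free motion that is lost shows in the entropy term, +13.7 kcal/mol by itself. 318 of this class's steps give a median correction of +14.6 kcal/mol; their middle four fifths span +13.6 kcal/mol to +15.5 kcal/mol; the step told here lies inside that range. To estimate a further step of this class, add 14.6 kcal/mol to its electronic barrier and expect to be within 1.0 kcal/mol, as for at least four in five counted steps. This step's own sum, 17.7 kcal/mol, misses the computed 17.6 kcal/mol by 0.1 kcal/mol: inside the margin.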